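`C[C:1](N)=[CH2:5].C=[C:4]=[CH:8][CH2:6]N`

Two new bonds have to be made here, C1-C4 and C5-H6, and one has to be broken, C6-H6. Start from the drawings of `[CH2:5]=[C:1](C)N` and `C=[C:4]=[CH:8][CH2:6]N`. H6 leaves C6, the carbon that carries the amino group in `C=[C:4]=[CH:8][CH2:6]N`, and ends up on C5, the methylene end of `[CH2:5]=[C:1](C)N`. C1, which carries an amino group and a methyl group, bonds to C4, the middle carbon of the chain of double bonds. Around those changes, C1-C5 drops to a single bond, C4-C8 drops to a single bond, and C8-C6 rises to a double bond. That leaves `C=[C:4](/[CH:8]=[CH:6]\N)[C:1](C)([CH3:5])N`, in which C1 carries the amino group, a methyl group, C4 and C5, and C5 is now a methyl group itself.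

At the saddle point of this step, the reacting atoms C1, C4, C8, C6, H6 and C5 form a ring of six atoms. The saddle point and the minima on both sides were optimised at B3LYP-D3(BJ)/def2-SVP, and every other level here is a single point on those structures. Anyone planning this coupling has two plain questions. How high is the barrier? And how far does that number differ from level to level?

Unless something else is named, an energy here is an electronic energy at B3LYP-D3(BJ)/def2-SVP in the gas phase, and a barrier is counted from the separated molecules. On the optimised structures, the calculation gives a barrier of 29.0 kcal/mol in electronic energy above the separated molecules at B3LYP-D3(BJ)/def2-SVP in the gas phase. The first single point on those structures keeps the basis set and comes out with a barrier of 37.4 kcal/mol in electronic energy above the separated molecules at B3LYP/def2-SVP//B3LYP-D3(BJ)/def2-SVP in the gas phase. In electronic energy in the gas phase, the change from B3LYP-D3(BJ)/def2-SVP to B3LYP/def2-SVP//B3LYP-D3(BJ)/def2-SVP raises the barrier, counted from the separated molecules, by 8.4 kcal/mol. The second single point changes both the method and the basis set. Here the computed value is a barrier of 38.9 kcal/mol in electronic energy above the separated molecules at M06-2X/def2-TZVP//B3LYP-D3(BJ)/def2-SVP in the gas phase. In electronic energy in the gas phase, the change from B3LYP-D3(BJ)/def2-SVP to M06-2X/def2-TZVP//B3LYP-D3(BJ)/def2-SVP raises the barrier, counted from the separated molecules, by 9.9 kcal/mol.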